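`[CH2:2]=[NH+:6][CH2-:7].CC(=O)N[C:4](C)=[CH2:1]`

I start with the groups on the reacting atoms. C4 carries a methyl group and the nitrogen of an acetamide group. C1 is a bare methylene end, double-bonded to C4. On the other partner, N6 stands between two methylene ends. C2 is double-bonded to N6, and C7 bears the formal negative charge, with the formal positive charge on N6. I write the step out: `[CH2:2]=[NH+:6][CH2-:7].CC(=O)N[C:4](C)=[CH2:1]>>CC(=O)N[C@:4]1(C)[CH2:7][NH:6][CH2:2][CH2:1]1`. As drawn, from left to right, this step is a 1,3-dipolar cycloaddition of an azomethine ylide to an alkene. Two bonds form: C2-C1 and C7-C4. The product holds a ring of five atoms, and C4 is now quaternary.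

What should the barrier be? The forecaster reasoned that an ylide lacking stabilising groups would be extremely reactive. It thought such a dipole would normally seek an electron-poor alkene. The forecaster judged this alkene electron-rich, with the nitrogen lone pair feeding the double bond. That mismatch should weaken the orbital interaction. The forecaster argued that making a new bond at a carbon that becomes quaternary would add cost. The forecaster expected a real barrier, and it reasoned that the reactive dipole would keep that barrier low.

Now I fix my ground: the setting, unless another is named: electronic energy, ωB97M-V/def2-TZVP//B3LYP-D3(BJ)/def2-SVP, the gas phase, with a barrier measured from the complex of the two partners. The path computed for this step runs through the endo saddle point. Endo and exo go by the alkene's methyl group here, and not by its amide group. The calculation gives a barrier of 10.4 kcal/mol above the complex of the two partners, in electronic energy at ωB97M-V/def2-TZVP//B3LYP-D3(BJ)/def2-SVP in the gas phase. The blind forecast of 13.0 kcal/mol for the barrier in electronic energy above the complex of the two partners at ωB97M-V/def2-TZVP//B3LYP-D3(BJ)/def2-SVP in the gas phase lies 2.6 kcal/mol over the calculated value.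

I commit to that number and move through the kinds of energy. Zero-point energy is the vibrational energy that a molecule keeps even in its lowest state. With that term included, I get a barrier of 10.6 kcal/mol above the complex of the two partners, in electronic energy with zero-point energy at ωB97M-V/def2-TZVP//B3LYP-D3(BJ)/def2-SVP in the gas phase. The barrier, counted from the complex of the two partners, moves by 0.2 kcal/mol when electronic energy with zero-point energy takes the place of electronic energy at B3LYP-D3(BJ)/def2-SVP in the gas phase: the two values count as about the same. Enthalpy comes next, with a barrier of 9.7 kcal/mol above the complex of the two partners, in enthalpy at ωB97M-V/def2-TZVP//B3LYP-D3(BJ)/def2-SVP in the gas phase. The barrier, counted from the complex of the two partners, moves by 0.7 kcal/mol when enthalpy takes the place of electronic energy at B3LYP-D3(BJ)/def2-SVP in the gas phase: the two values count as about the same. Then I turn to free energy and find a barrier of 12.9 kcal/mol above the complex of the two partners, in free energy (harmonic, 1 atm) at ωB97M-V/def2-TZVP//B3LYP-D3(BJ)/def2-SVP in the gas phase. The barrier, counted from the complex of the two partners, rises by 2.5 kcal/mol when free energy (harmonic, 1 atm) takes the place of electronic energy at B3LYP-D3(BJ)/def2-SVP in the gas phase. Treating the low modes differently brings a barrier of 12.0 kcal/mol above the complex of the two partners, in free energy (low modes after Grimme, 1 atm) at ωB97M-V/def2-TZVP//B3LYP-D3(BJ)/def2-SVP in the gas phase. The barrier, counted from the complex of the two partners, rises by 1.6 kcal/mol when free energy (low modes after Grimme, 1 atm) takes the place of electronic energy at B3LYP-D3(BJ)/def2-SVP in the gas phase. Changing the standard state gives a barrier of 12.9 kcal/mol above the complex of the two partners, in free energy (harmonic, 1 M) at ωB97M-V/def2-TZVP//B3LYP-D3(BJ)/def2-SVP in the gas phase. With the low modes treated as well, I have a barrier of 12.0 kcal/mol above the complex of the two partners, in free energy (low modes after Grimme, 1 M) at ωB97M-V/def2-TZVP//B3LYP-D3(BJ)/def2-SVP in the gas phase.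

Next I keep the geometries and change the method. One set of structures, the saddle point and the minima on both sides as optimised at B3LYP-D3(BJ)/def2-SVP, gives a barrier in electronic energy above the complex of the two partners in the gas phase of 11.6 kcal/mol at B3LYP-D3(BJ)/def2-SVP, 9.9 kcal/mol at B3LYP-D3(BJ)/6-31G(d), 8.3 kcal/mol at M06-2X/6-31G(d), 9.5 kcal/mol at PBE0-D3(BJ)/def2-TZVP and 10.4 kcal/mol at ωB97M-V/def2-TZVP. I take the shifts one at a time. Set against B3LYP-D3(BJ)/def2-SVP, B3LYP-D3(BJ)/6-31G(d)//B3LYP-D3(BJ)/def2-SVP lowers the barrier, counted from the complex of the two partners, by 1.7 kcal/mol; both barriers are in electronic energy in the gas phase. Next, set against B3LYP-D3(BJ)/def2-SVP, M06-2X/6-31G(d)//B3LYP-D3(BJ)/def2-SVP lowers the barrier, counted from the complex of the two partners, by 3.3 kcal/mol; both barriers are in electronic energy in the gas phase. Then, set against B3LYP-D3(BJ)/def2-SVP, PBE0-D3(BJ)/def2-TZVP//B3LYP-D3(BJ)/def2-SVP lowers the barrier, counted from the complex of the two partners, by 2.1 kcal/mol; both barriers are in electronic energy in the gas phase.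

Where does the step lead? The forecaster reasoned that two new carbon-carbon sigma bonds would replace two pi bonds. It expected a downhill ring closure, and it thought the lost enamide conjugation and the new quaternary carbon would trim that release only slightly.

The path shows a reaction energy of -50.8 kcal/mol between the minima at the two ends of the path, in electronic energy at B3LYP-D3(BJ)/def2-SVP in the gas phase. It also shows a reaction energy of -62.6 kcal/mol between the minima at the two ends of the path, in electronic energy at ωB97M-V/def2-TZVP//B3LYP-D3(BJ)/def2-SVP in the gas phase. The blind forecast of -52.0 kcal/mol for the reaction energy in electronic energy between the minima at the two ends of the path at ωB97M-V/def2-TZVP//B3LYP-D3(BJ)/def2-SVP in the gas phase lies 10.6 kcal/mol over the calculated value.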